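What can be read off the drawn structures before any number is asked for? The two reactants are `C[C:5](N)=[O:2]` and `C[CH:8](O)O`. In the amide, C5 carries a methyl group, an amino group and the doubly bonded oxygen O2. In the diol, C8 carries a methyl group, two hydroxyl groups and the hydrogen H8. The fork is only an apparent one. Both channels change the same four bonds. C8-C5 forms, H8-O2 forms, C8-H8 breaks, and C5-O2 drops to a single bond. The four reacting atoms close a ring of four at each saddle point. Channel 2 is written `C[C:5](N)=[O:2].C[CH:8](O)O>>C[C:5](N)([OH:2])[C:8](C)(O)O`, with the product `C[C:5](N)([OH:2])[C:8](C)(O)O`. Channel 1 is written with the product `C[C:8](O)(O)[C@@:5](C)(N)[OH:2]`, the same skeleton with the configuration at C5 drawn. The two channels are one and the same reaction, which gives both enantiomers, and any gap between their numbers comes only from the shapes of the structures computed, not from the hand or stereo mark drawn.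

What would one say of two such channels from the structures alone? The forecaster reasoned that the groups on the reacting carbons would act alike in both channels. It reasoned that achiral reactants making one new stereocentre should give mirror-image saddle points of equal energy. Any gap was expected to come only from how the hydroxyl groups happened to be oriented in the located structures, and the forecaster judged that such a gap should be noise.

Before any energy can be weighed, one has to know what it means: barriers are counted from the separate reactants, each as the data set optimised it on its own; unless something else is named they are given in electronic energy, in the gas phase, at B3LYP-D3/TZVP. The energies are the RGD1 data set's own, at B3LYP-D3/TZVP; the set assigned each saddle point to its reaction with a trained classifier and reports no path followed from any of them at a DFT level; bond orders and charges are ours, at B3LYP-D3(BJ)/def2-SVP on the data set's geometries.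

How high do the two barriers stand against each other? On the two barriers: the blind forecast that the two barriers would come out about the same does not hold for the structures computed: the barrier in electronic energy at B3LYP-D3/TZVP in the gas phase (above the separate reactants, each as the data set optimised it on its own) on channel 1, 73.8 kcal/mol, is higher than that on channel 2, 72.3 kcal/mol. Exact mirror images do have equal energies, so the gap shows only that these two saddle points differ in shape. On the size of the gap: the blind forecast of 0.3 kcal/mol for the gap between the two barriers in electronic energy at B3LYP-D3/TZVP in the gas phase (above the separate reactants, each as the data set optimised it on its own) came out 1.2 kcal/mol too small. The calculation gives the difference directly: the barrier in electronic energy at B3LYP-D3/TZVP in the gas phase (above the separate reactants, each as the data set optimised it on its own) of channel 2 lies 1.5 kcal/mol below that of channel 1. No winner is named among these channels: they are the same reaction, and the data set holds further channels from this reactant that are not told here.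

Does the product side tell the two apart? The calculation says that the reaction energy in electronic energy at B3LYP-D3/TZVP in the gas phase (between the molecules of the two sides, each as the data set optimised it on its own) on channel 1, 0.1 kcal/mol, and that on channel 2, 0.1 kcal/mol, are about the same.

The next thing to know is what the two saddle points look like from inside, and for that the measures need a definition: the charges are IAO charges and the bond orders are of Wiberg's kind, in the IAO basis, at B3LYP-D3(BJ)/def2-SVP on the data set's geometries. Where does each saddle point lie between its two sides? By the calculation, the transition state is central in both channels. What do they share beyond that? The calculation finds that the two channels are about the same in the mean share of their change in bond order that the three forming and breaking bonds have made and the charge on H8, all at the transition state.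

Which of the changing bonds has come how far? For channel 2 the calculation finds that H8-O2 is further along than C8-C5 at the transition state of channel 2, and that C8-H8 is further along than C8-C5 at the transition state of channel 2. For channel 1 it finds that at the transition state of channel 1, C8-C5 is less advanced than H8-O2, and that at the transition state of channel 1, C8-C5 is less advanced than C8-H8. How evenly do the bonds change in each? The calculation gives this comparison: the synchronicity at the transition state of channel 2, 0.66, is smaller than that at the transition state of channel 1, 0.74.

What remains are the charges on the ring atoms. On the carbonyl carbon the calculation finds that the charge on C5 at the transition state of channel 1, 0.47 e, is more negative than that at the transition state of channel 2, 0.50 e. On the oxygen it finds that the charge on O2 at the transition state of channel 2, -0.55 e, is more positive than that at the transition state of channel 1, -0.58 e. On the diol carbon it finds that the charge on C8 at the transition state of channel 1, 0.10 e, is more positive than that at the transition state of channel 2, 0.05 e. Which charge on C8 goes with which barrier?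

In this pair the lower barrier in electronic energy at B3LYP-D3/TZVP in the gas phase goes with the less positive charge on C8 at the transition state.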